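What happens to this ring ketone in this step, and how high is its barrier?

Good question. Start with the groups around the reacting atoms, and read them straight off the drawing: `COC(=O)[C:1]1=[C:9](C(C)(C)C)[CH2:5][C:2](=[O:6])[CH2:3]1>>COC(=O)[C:1]([C:9](C(C)(C)C)=[CH2:5])=[CH2:3].[C-:2]#[O+:6]`. Left of the arrow stands a ring of five atoms: C1, C9, C5, C2 and C3. C2 is the ketone carbon and carries O6 as its double-bonded oxygen. Its two ring neighbours, C3 and C5, are methylene carbons. Next to C3 sits C1, which bears the methyl ester group. Next to C5 sits C9, which bears the tert-butyl group. C1 and C9 share the ring's carbon-carbon double bond, so the ketone carbon lies across the ring from that double bond.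

Now read the right side of the arrow. The ring is gone, and two products stand there: the diene `[CH2:3]=[C:1]([C:9](=[CH2:5])C(C)(C)C)C(=O)OC` and carbon monoxide, `[C-:2]#[O+:6]`. Follow the labels and you can see what has happened. C2 and O6 have left the ring as one molecule, so C5-C2 breaks and C3-C2 breaks in the same step. No new bond appears between atoms that were unconnected. C1-C3 rises to a double bond, and C5-C9 rises to a double bond. C9-C1 drops to a single bond. The four carbons C3, C1, C9 and C5 thus end as an open chain with a double bond at each end, and C3 and C5 are its methylene ends. C2-O6, a double bond in the ketone, is drawn as a triple bond in carbon monoxide. The methyl ester group stays on C1 and the tert-butyl group stays on C9. All of this belongs to one step, with one saddle point between the ring ketone and the two products.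

Each number in a solvent rests on single points at the gas-phase geometries, in electronic energy at B3LYP-D3(BJ)/def2-SVP, and is set against the gas phase; the barrier is counted from the minimum at the reactant end of the path; up to 0.5 kcal/mol counts as about the same. For this loss of carbon monoxide the calculation gives a barrier of 57.9 kcal/mol in the gas phase. In the conductor-like model acetonitrile raises the barrier by 2.1 kcal/mol and toluene raises it by 1.2 kcal/mol. In SMD acetonitrile raises the barrier by 3.8 kcal/mol and toluene raises it by 3.0 kcal/mol. The two continuum models part most for toluene: SMD gives a barrier 1.8 kcal/mol higher than the conductor-like model. Charges are IAO charges. The labelled atoms are the five ring atoms C1, C2, C3, C5 and C9 with the ketone oxygen O6, and at them C5-C2 and C3-C2 break, C5-C9 and C1-C3 rise to double bonds, C9-C1 drops to a single bond and C2-O6 becomes the triple bond of carbon monoxide. Signs aside, the labelled atoms bear 0.47 e less charge at the transition state than at the reactant end of the path. Of every 100 steps computed alike whose labelled atoms bear over 0.10 e less charge, signs aside, at the transition state, acetonitrile in the conductor-like model lowers the barrier in 31, leaves it about the same in 35 and raises it in 34: this step is one of the 34 with the higher barrier; in SMD acetonitrile raises this step's barrier.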